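`C[S@:1](=[O:2])[C:9](C)(C)[CH:3](C(F)F)C(F)F`

Two methyl groups and the sulfur S1 sit on C9, and the neighbouring carbon C3 bears two difluoromethyl groups and the hydrogen H3. Besides C9, S1 carries a methyl group and the oxygen O2, and it is drawn as a stereocentre in `C[S@](=O)C(C)(C)C(C(F)F)C(F)F`. The step is drawn as `C[S@:1](=[O:2])[C:9](C)(C)[CH:3](C(F)F)C(F)F>>C[S:1][OH:2].C[C:9](C)=[C:3](C(F)F)C(F)F`. As drawn, from left to right, this step is a sulfoxide syn elimination. The step splits one molecule into two. The chain S1, C9, C3 links the sulfur to the carbon that holds H3, and O2 is the atom that receives this hydrogen: H3-O2 forms and H3-C3 breaks. In the same step C9-S1 breaks, which parts the sulfur from the carbon skeleton. C3-C9 rises to a double bond, and S1-O2 drops to a single bond. The sulfur product is `C[S:1][OH:2]`, a sulfenic acid in which O2 now bears the former H3. The other product, `C[C:9](C)=[C:3](C(F)F)C(F)F`, is a tetrasubstituted alkene with two methyl groups on C9 and two difluoromethyl groups on C3. Counted from the reactant at its lowest located minimum: electronic energies, gas phase, geometries from B3LYP-D3(BJ)/def2-SVP throughout. Between M06-2X/def2-TZVP and ωB97M-V/def2-TZVP this step's barrier moves by +1.0 kcal/mol: from 27.5 kcal/mol to 28.5 kcal/mol. In its class the 121 steps computed alike have a median move of +1.5 kcal/mol; eight of ten of those steps lie between +1.0 kcal/mol and +1.8 kcal/mol: this step lies at the lower edge of that span. Take what M06-2X/def2-TZVP gives for the barrier of a next step computed alike, add the class's median, and the result estimates the ωB97M-V/def2-TZVP barrier within an allowance of 0.5 kcal/mol: the sum lay that near in eight of ten or more of the steps counted. Left as it stands, this step's 27.5 kcal/mol at M06-2X/def2-TZVP lies 1.0 kcal/mol from its barrier at ωB97M-V/def2-TZVP; the sum comes to 29.0 kcal/mol with the median, 0.5 kcal/mol away: within the allowance. This step is not among the 121 steps counted.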